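How high is the barrier of this step, and which number is meant when the barrier is quoted in different kinds of energy?

In `CC[c:9]1o[cH:5][cH:2][cH:3]1.Fc1cccc([CH:1]=[O:4])c1>>CC[C@@:9]12O[C@@H:5]([CH:2]=[CH:3]1)[O:4][C@@H:1]2c1cccc(F)c1`, the furan ring carbon C9 carries the ethyl group and C5, on the other side of the ring oxygen, carries a hydrogen. C1 is the aldehyde carbon, double-bonded to O4 and joined to an aryl ring with a fluorine meta to it. As drawn, from left to right, this step is a hetero-Diels-Alder reaction of a diene with a heterodienophile. Two bonds form, C9-C1 and C5-O4. C1-O4 drops to a single bond, C9-C3 and C2-C5 drop to single bonds, and C3-C2 rises to a double bond. At the exo transition state the reacting atoms form a ring of six atoms.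

The forecaster reasoned that the furan ring would have to give up its aromatic stabilisation on the way to the transition state. The forecaster thought that the carbonyl pi bond would be a strong one to break, and it expected the conjugation of the aldehyde with the aryl ring to be lost in the adduct. The forecaster concluded that the barrier would be that of a hard uncatalysed thermal step. The forecaster expected a reaction only slightly downhill since the lost stabilisation would nearly cancel the gain from trading two pi bonds for two sigma bonds.

To put numbers on this, unless the sentence names something else, read every energy as electronic energy at ωB97M-V/def2-TZVP on geometries from B3LYP-D3(BJ)/def2-SVP in the gas phase and every barrier as measured from the separated molecules. Starting from the bare electronic energy, the calculation finds a barrier of 24.1 kcal/mol at ωB97M-V/def2-TZVP//B3LYP-D3(BJ)/def2-SVP in the gas phase, in electronic energy, above the separated molecules. The blind forecast of 32.0 kcal/mol for the barrier in electronic energy above the separated molecules at ωB97M-V/def2-TZVP//B3LYP-D3(BJ)/def2-SVP in the gas phase lies 7.9 kcal/mol over the calculated value.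

The next kind of energy brings a barrier of 25.3 kcal/mol at ωB97M-V/def2-TZVP//B3LYP-D3(BJ)/def2-SVP in the gas phase, in electronic energy with zero-point energy, above the separated molecules. Then comes a barrier of 24.7 kcal/mol at ωB97M-V/def2-TZVP//B3LYP-D3(BJ)/def2-SVP in the gas phase, in enthalpy, above the separated molecules.

The free energy of activation is the difference in free energy between the saddle point and the separated molecules, the quantity that enters a rate expression. The saddle point here stands at a barrier of 39.1 kcal/mol at ωB97M-V/def2-TZVP//B3LYP-D3(BJ)/def2-SVP in the gas phase, in free energy (harmonic, 1 atm), above the separated molecules. The treatment of the low modes comes next, with a barrier of 39.8 kcal/mol at ωB97M-V/def2-TZVP//B3LYP-D3(BJ)/def2-SVP in the gas phase, in free energy (low modes after Grimme, 1 atm), above the separated molecules. The last choice is the standard state, with a barrier of 37.2 kcal/mol at ωB97M-V/def2-TZVP//B3LYP-D3(BJ)/def2-SVP in the gas phase, in free energy (harmonic, 1 M), above the separated molecules. Its partner among the low-mode values is a barrier of 37.9 kcal/mol at ωB97M-V/def2-TZVP//B3LYP-D3(BJ)/def2-SVP in the gas phase, in free energy (low modes after Grimme, 1 M), above the separated molecules.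

The path ends with a reaction energy of 8.0 kcal/mol at ωB97M-V/def2-TZVP//B3LYP-D3(BJ)/def2-SVP in the gas phase, in electronic energy, between the minima at the two ends of the path. The same two minima also carry a reaction energy of 15.0 kcal/mol at B3LYP-D3(BJ)/def2-SVP in the gas phase, in electronic energy, between the minima at the two ends of the path. The step closes with a reaction energy of 2.4 kcal/mol at ωB97M-V/def2-TZVP//B3LYP-D3(BJ)/def2-SVP in the gas phase, in electronic energy, between the separate, relaxed molecules of the two sides. The blind forecast of -4.0 kcal/mol for the reaction energy in electronic energy between the separate, relaxed molecules of the two sides at ωB97M-V/def2-TZVP//B3LYP-D3(BJ)/def2-SVP in the gas phase lies 6.4 kcal/mol under the calculated value.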